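`CC[N+:6](=[CH2:4])[O-:9].FC(F)(F)[C:2]#[C:8]C(F)(F)F`

The bonds to deal with are C4-C2 and O9-C8, which have to be made, and C4-N6 and C2-C8, which each give up one bond of a multiple bond, in this reaction: `CC[N+:6](=[CH2:4])[O-:9].FC(F)(F)[C:2]#[C:8]C(F)(F)F>>CC[N:6]1[CH2:4][C:2](C(F)(F)F)=[C:8](C(F)(F)F)[O:9]1`. The step drawn here, read from left to right, is a 1,3-dipolar cycloaddition of a nitrone to an alkyne. The nitrone is `[CH2:4]=[N+:6]([O-:9])CC`. Its C4 is a methylene end carrying two hydrogens and double-bonded to N6. N6 carries an ethyl group and a formal positive charge, and it is single-bonded to O9, which has the formal negative charge. C4, N6 and O9 make up the three-atom unit of the nitrone, with N6 in the middle and C4 and O9 as its two ends. The alkyne is `FC(F)(F)[C:2]#[C:8]C(F)(F)F`, a four-carbon chain with the triple bond C2-C8 in the middle. A trifluoromethyl group sits on C2 and another on C8, and neither alkyne carbon has a hydrogen. C2 and C8 supply the other two atoms of the new ring. The product, `CC[N:6]1[CH2:4][C:2](C(F)(F)F)=[C:8](C(F)(F)F)[O:9]1`, has a five-membered ring of N6, C4, C2, C8 and O9, and its formal charges are gone. C4 is now a ring methylene between N6 and C2. C2-C8 is a double bond with a trifluoromethyl group at each end, and C8 also bears O9. N6 is a neutral ring nitrogen bearing the ethyl group. Gas phase, electronic energies, barriers from the complex of the two partners; the geometries come from B3LYP-D3(BJ)/def2-SVP. At B3LYP-D3(BJ)/def2-SVP this step's barrier is 6.3 kcal/mol, at ωB97M-V/def2-TZVP 8.4 kcal/mol: a move by +2.1 kcal/mol. The median move among 55 steps of its class computed alike is +1.8 kcal/mol; the middle eight tenths reach from +0.7 kcal/mol to +3.2 kcal/mol: this step lies inside that span. On a next step computed alike the B3LYP-D3(BJ)/def2-SVP barrier and the class's median together estimate the barrier that ωB97M-V/def2-TZVP would give, allowance 1.4 kcal/mol: of the steps counted, eight of ten or more bear that out. Taken as it is, this step's barrier at B3LYP-D3(BJ)/def2-SVP misses the one at ωB97M-V/def2-TZVP by 2.1 kcal/mol; with the median added the sum reads 8.1 kcal/mol and misses by 0.3 kcal/mol: within the allowance. This step is itself among the 55 steps counted.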